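Read as drawn, the case brings two molecules together: `C(CC)CCCCC([C@@H](/[CH:7]=[N:11]/c1ccc(F)cc1)C)=O.O1CC[C:8]([N:5]2[C@H]([C:9](=O)[OH:10])CCC2)=[CH:6]C1>>C1CC[C@H](/[N+:5]1=[C:8]1\[C@H:6](COCC1)[C@@H:7]([NH:11]c1ccc(F)cc1)[C@H](C(=O)CCCCCCC)C)[C:9](=O)[O-:10]`. In the substrate, C7 is the imine carbon. It bears one hydrogen and is bonded to a stereocentre that carries a methyl group and a ketone carbonyl, while N11 bears a fluorophenyl ring. In the pyranone proline enamine, C8 carries N5, the nitrogen of the proline ring, and is double-bonded to C6, which bears one hydrogen and a ring methylene attached to the ring oxygen. The proline carbon next to N5 carries C9 of the carboxylic acid group, and O10 of that group holds H10. The oxygen-containing ring of the enamine has six members and the proline ring has five.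

In kind, the step is an addition of a proline enamine to an imine.

Two bonds form and one breaks: C7-C6 forms between the molecules, N11-H10 forms, and H10-O10 breaks. C8-C6 drops to a single bond, N5-C8 rises to a double bond, and C7-N11 falls to a single bond. The product carries a formal positive charge on N5 and a formal negative charge on O10. What follows sets reactant, saddle point and product side by side and describes no course in time.

How far apart are C7 and C6 in the transition state, and which atom holds H10 there, O10 or N11? The carboxylic acid group has an H10-O10 separation of 0.97 Å in the path's first minimum. The computation yields a C7-C6 length of 2.20 Å and N11-H10 at 1.03 Å and H10-O10 at 1.85 Å at the saddle. The two new bonds appear with C7-C6 of length 1.58 Å at the end of the path and N11-H10 measuring 1.02 Å at the end of the path.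

Here, the bond orders are Wiberg values, by GFN2-xTB. How far has each bond changed in the picture of the saddle point? The two forming bonds carry a bond order of 0.37 for C7-C6 in the transition structure and a bond order of 0.85 for N11-H10. On the oxygen side of H10 the computed structure has a bond order of 0.04 for H10-O10. And what of the bonds around the reacting atoms? The enamine unit has a bond order of 1.36 for C8-C6 and a bond order of 1.38 for N5-C8. The imine carbon-nitrogen bond and the acid group show a bond order of 1.37 for C7-N11 and a bond order of 1.47 for O10-C9.

How high does the saddle point stand? For that height, barriers count from the complex of both partners, in gas-phase electronic energy, save where noted.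

Both geometries and energies come from a neural network potential, OrbMol v2.

This step has a barrier that comes to 19.2 kcal/mol. And what of the product side? The calculation places it at a reaction energy of 5.7 kcal/mol between the two end minima. The barrier is that of a single initial conformer. The potential was fitted to ωB97M-V in def2-TZVPD. To agree with DFT on like steps, the energy of the saddle point was lowered by three tenths of a kcal/mol.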